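`O=[S@@:7]1[O:5][CH2:8][CH:4]=[CH:6][C@@H:2]1c1ccccc1F`

The bonds to be made and broken here start with C2-S7 and C8-O5, in the reaction as drawn: `O=[S@@:7]1[O:5][CH2:8][CH:4]=[CH:6][C@@H:2]1c1ccccc1F>>O=[S:7]=[O:5].Fc1ccccc1/[CH:2]=[CH:6]/[CH:4]=[CH2:8]`. As drawn, from left to right, this step is a retro-hetero-Diels-Alder loss of sulfur dioxide from a sultine to a diene. On the left stands the sultine, a ring of six atoms read around as S7, O5, C8, C4, C6 and C2, closed by the bond from C2 back to S7. S7 carries one further oxygen outside the ring, doubly bonded, and that oxygen takes no label in the drawing. O5 links S7 to C8, a methylene carbon. C4 and C6 are the two carbons of the ring double bond, each with one hydrogen. C2 carries one hydrogen and a fluorophenyl group, with the fluorine on the aromatic position next to the carbon attached to C2. Apart from that aryl group and the outer oxygen on S7, the ring carries hydrogen alone. C2 and S7 are stereocentres in the drawing.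

On the right stand two molecules. Sulfur dioxide holds S7, O5 and the unlabelled oxygen. The diene holds the chain C2, C6, C4, C8, with the fluorophenyl group still on C2 and C8 now a methylene end. Its double bond at C2 and C6 is drawn trans, and neither product has a stereocentre.

C2-S7 breaks, and C8-O5 breaks. S7 and O5 stay bonded and leave as one molecule, and the four carbons stay bonded as a chain. Every pair of atoms joined in the products is joined already in the reactant. Along the chain, C2-C6 rises to a double bond, C4-C8 rises to a double bond, and C6-C4 drops to a single bond. In the departing unit, O5-S7 rises to a double bond. The chain thus goes from one double bond, between C4 and C6, to two double bonds flanking a single bond.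

At the saddle point the reacting atoms form a ring of six atoms, and the shape is endo. What the drawing shows ends with the two end structures; the position of the saddle point between them is a matter for the calculation.

At B3LYP-D3(BJ)/def2-SVP in the gas phase: electronic energies, counted from the minimum at the reactant end of the path; a bond's progress is the share made of its change in Wiberg bond order between the path's two ends. The barrier comes to 18.3 kcal/mol, the reaction energy to +6.2 kcal/mol. At the saddle point C2-S7 measures 2.37 Å (bond order 0.34) and C8-O5 measures 1.89 Å (bond order 0.46). There the two breaking bonds have come 56% of their way on the mean; in its class, 276 steps computed alike, the median is 55% and eight of ten lie between 53% and 57%: this step lies at the upper edge of that span, within a point of its end. Halved at the median of their reaction energies, +7.3 kcal/mol, these steps show a median of 54% at the saddle points of the less uphill half and of 56% in the other half: in this class the bonds have come less far at the saddle points of the less uphill steps; this step is of the less uphill half. Three classes, computed alike and ordered by their median reaction energies, each with that median and, behind it, the median of how far the bonds have come at its saddle points: 395 steps of the kind a 1,3-dipolar cycloaddition of a nitrile sulfide to an alkyne: -75.2 kcal/mol, 18%; 210 steps of the kind an electrocyclic ring opening of a cyclobutene: -9.5 kcal/mol, 45%; this step's own class, 276 steps: +7.3 kcal/mol, 55%. Within 2 points of the median of this step's class: there lie eight of ten or more of its steps, and so much a next step of the class has to allow for; less far the less uphill that next step is.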